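`c1ccc(-[c:7]2nc[cH:8][n:1][n:6]2)cc1.Cl[C:3]#[CH:5]`

Two carbon-carbon bonds form here, C7-C5 and C8-C3, and two ring bonds break, C7-N6 and N1-C8, in the reaction as drawn: `c1ccc(-[c:7]2nc[cH:8][n:1][n:6]2)cc1.Cl[C:3]#[CH:5]>>Cl[c:3]1[cH:8]cn[c:7](-c2ccccc2)[cH:5]1.[N:1]#[N:6]`.

On the left stands a six-membered ring with three nitrogens, carrying a phenyl group on C7, and a small alkyne with chlorine on C3 and hydrogen on C5. On the right the ring is six-membered again but holds a single nitrogen. C5 now lies between C7, which keeps the phenyl group, and C3, which keeps the chlorine. N1 and N6 leave the ring as a pair and go off as dinitrogen. Anyone planning a synthesis can read that placing of chlorine and phenyl group straight off the labels.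

As drawn, from left to right, this step is a Diels-Alder reaction of a triazine or pyridazine with an alkyne in which dinitrogen leaves in the same kinetic step. From the saddle point the path followed at this level leads down to the aromatic ring and dinitrogen and passes the bicyclic adduct's geometry without stopping at a minimum.

What a chemist wants next is the price of getting over this saddle point. How high is the barrier, and how far does the figure depend on the level used? The saddle point and the minima on both sides were optimised at B3LYP-D3(BJ)/def2-SVP. Every other level here is a single point on those geometries, a fresh energy with no new search for structures. Unless something else is named, an energy here is an electronic energy at B3LYP-D3(BJ)/def2-SVP in the gas phase and a barrier is counted from the separated molecules.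

I take the shifts before the barriers themselves, one level at a time. For the opening single point, from B3LYP-D3(BJ)/def2-SVP to PBE0-D3(BJ)/def2-SVP//B3LYP-D3(BJ)/def2-SVP the barrier, counted from the separated molecules, falls by 2.9 kcal/mol; both barriers are in electronic energy in the gas phase. The second single point comes next, and from B3LYP-D3(BJ)/def2-SVP to PBE0-D3(BJ)/def2-TZVP//B3LYP-D3(BJ)/def2-SVP the barrier, counted from the separated molecules, falls by 1.1 kcal/mol; both barriers are in electronic energy in the gas phase. For the third and final one, from B3LYP-D3(BJ)/def2-SVP to ωB97X-D/def2-SVP//B3LYP-D3(BJ)/def2-SVP the barrier, counted from the separated molecules, rises by 3.9 kcal/mol; both barriers are in electronic energy in the gas phase.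

Now the barriers themselves, in the same sequence of levels. The figure to begin from is a barrier of 21.5 kcal/mol at B3LYP-D3(BJ)/def2-SVP in the gas phase, in electronic energy, above the separated molecules. Then comes a barrier of 18.6 kcal/mol at PBE0-D3(BJ)/def2-SVP//B3LYP-D3(BJ)/def2-SVP in the gas phase, in electronic energy, above the separated molecules. After that stands a barrier of 20.4 kcal/mol at PBE0-D3(BJ)/def2-TZVP//B3LYP-D3(BJ)/def2-SVP in the gas phase, in electronic energy, above the separated molecules. The series closes on a barrier of 25.4 kcal/mol at ωB97X-D/def2-SVP//B3LYP-D3(BJ)/def2-SVP in the gas phase, in electronic energy, above the separated molecules.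

That leaves the overall balance, from the two starting molecules to the chlorinated ring and dinitrogen. The calculation gives a reaction energy of -104.3 kcal/mol at B3LYP-D3(BJ)/def2-SVP in the gas phase, in electronic energy, between the separate, relaxed molecules of the two sides. Beside it stands a reaction energy of -105.5 kcal/mol at PBE0-D3(BJ)/def2-SVP//B3LYP-D3(BJ)/def2-SVP in the gas phase, in electronic energy, between the separate, relaxed molecules of the two sides. Then comes a reaction energy of -105.2 kcal/mol at PBE0-D3(BJ)/def2-TZVP//B3LYP-D3(BJ)/def2-SVP in the gas phase, in electronic energy, between the separate, relaxed molecules of the two sides. The series ends with a reaction energy of -105.9 kcal/mol at ωB97X-D/def2-SVP//B3LYP-D3(BJ)/def2-SVP in the gas phase, in electronic energy, between the separate, relaxed molecules of the two sides.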